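`CC[C@@:9]1(c2cc(F)cc(F)c2)[CH2:6][C:2](=O)[O:7]1`

C6-C9 and O7-C2 are the bonds that break in `CC[C@@:9]1(c2cc(F)cc(F)c2)[CH2:6][C:2](=O)[O:7]1>>CC[C:9](c1cc(F)cc(F)c1)=[O:7].O=[C:2]=[CH2:6]`. As drawn, from left to right, this step is a [2+2] cycloreversion of a beta-lactone to a ketene and a carbonyl compound. The reactant is one molecule with a four-membered ring of three carbons and one oxygen. In that ring, C2 is the carbonyl carbon of the ester, C6 is a methylene carbon, O7 is the ring oxygen, and C9 is a quaternary carbon and the one stereocentre of the molecule. An ethyl group and a phenyl ring with fluorine on both meta positions sit on C9. C6-C9 is the carbon-carbon single bond between the methylene and the quaternary carbon, and O7-C2 is the single bond between the ring oxygen and the carbonyl carbon. They share no atom and form opposite sides of the ring. The product side has two molecules and no bond between atoms that were apart in the reactant. What is new there is bond order on pairs already joined: C6-C2 rises to a double bond, and C9-O7 rises to a double bond. One product is ketene, which holds C6, C2 and the carbonyl oxygen of the ester in a chain of three heavy atoms, with two hydrogens on C6. The other product is a ketone, with O7 as its carbonyl oxygen on C9; its two carbon groups are the ethyl group and the fluorinated phenyl ring. The ketone has no stereocentre. Energies, geometries and harmonic frequencies alike come from B3LYP-D3(BJ)/def2-SVP, gas phase; a reaction energy here is the product side's energy less the reactant side's, taken between the separate, relaxed molecules of the two sides; in this class one molecule becomes two; each species counts as an ideal gas at 1 atm, 298.15 K. In electronic energy the reaction energy is 26.3 kcal/mol, in free energy 9.1 kcal/mol: this step's correction comes to -17.2 kcal/mol. -13.6 kcal/mol is the entropy term by itself: splitting one molecule into two trades vibration for translation and rotation; the remaining -3.6 kcal/mol of the correction comes from zero-point energy and thermal enthalpy. Over all 8,144 computed steps in which one molecule becomes two, whatever their class, none larger than 24 non-hydrogen atoms, the corrections centre on a median of -15.1 kcal/mol, with four in five between -17.1 kcal/mol and -13.3 kcal/mol; for a step whose class is not counted, that gives: electronic reaction energy less 15.1 kcal/mol, margin 2.0 kcal/mol. That margin comes from the steps counted, most of which lose a small molecule, and does not hold for every class: many steps that split a molecule take off about 18 kcal/mol. Within the class, over 167 counted steps, the correction has its median at -17.5 kcal/mol; -18.4 kcal/mol to -16.9 kcal/mol holds four of five; the step told here stands inside that range. For a further step of the class: take 17.5 kcal/mol off its electronic reaction energy to obtain the one in free energy; margin 0.9 kcal/mol, that range's farthest reach from its median; a margin here is on the correction alone, not on the reaction energy's own accuracy. For this step the coarser estimate is 11.2 kcal/mol, the computed value 9.1 kcal/mol: 2.1 kcal/mol away, outside the coarser rule's margin of 2.0 kcal/mol. The class's rule yields 26.3 kcal/mol less 17.5 kcal/mol, that is 8.8 kcal/mol, and leaves 0.3 kcal/mol to the computed 9.1 kcal/mol: inside the class's margin of 0.9 kcal/mol; on this step the class's rule is the closer of the two.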